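Question: for the step `COC(=O)[C:3]#[N+:8][N-:4]C.CC(C)[C:7]#[CH:1]>>COC(=O)[c:3]1[n:8][n:4](C)[c:7](C(C)C)[cH:1]1`, how high is the barrier, how long are the two new bonds at the transition state, and what does that transition state look like?

The forecaster's first thought was that the ester group on C3 would make the carbon end of the dipole the more electrophilic end. As drawn, from left to right, this step is a 1,3-dipolar cycloaddition of a nitrile imine to an alkyne. Partner A is `C[N-:4][N+:8]#[C:3]C(=O)OC`, which bears C3, N4 and N8, and partner B is `[CH:1]#[C:7]C(C)C`, which bears C1 and C7. As drawn, N8 stands between C3 and N4, with a formal positive charge on N8 and a formal negative charge on N4. The ester group sits on C3 and the methyl group on N4. On the alkyne, C7 bears the isopropyl group and C1 bears the hydrogen. Two bonds form, C3-C1 and N4-C7, and the drawn product is a ring of five atoms.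

The forecaster reasoned that the isopropyl group should make the alkyne a mildly electron-rich partner. It expected the largest orbital coefficient of the alkyne on the unsubstituted carbon C1. The pairing of C3 with C1 should then be the electronically preferred one. The forecaster judged partner A a reactive dipole and expected a low barrier. The ester group was thought to lower that barrier further. The forecaster reasoned that C3-C1 would be the shorter of the two new bonds, driven by an electrophilic carbon and a nucleophilic alkyne end. It reasoned that N4-C7 would lag, held back by the isopropyl group on C7 and by the less reactive end of the dipole. Both lengths should stay long next to the final ring bonds. The forecaster argued that the large energy release of ring formation would place the transition state early.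

Now to the calculation. The optimised transition state carries a single imaginary frequency of 315i cm-1, and the path has a single stage. Of the stretching of the two forming bonds in the imaginary mode, C3-C1 makes up 82%.

Consider the carbon-carbon closure. The optimised structure has C3-C1 at 2.27 Å at the transition state. The forecast of 2.20 Å for C3-C1 turned out 0.07 Å too short, which counts as a hit. The finished ring then has C3-C1 at 1.42 Å at the product end of the path.

On the nitrogen side, the transition state shows N4-C7 at 2.62 Å at the transition state. The forecast of 2.45 Å for N4-C7 turned out 0.17 Å too short. The ring closes there with N4-C7 at 1.37 Å at the product end of the path.

How far have the bonds come? Bond orders are Wiberg bond orders in the IAO basis and charges are IAO charges, at B3LYP-D3(BJ)/def2-SVP. The two forming bonds show a bond order of 0.22 for C3-C1 at the transition state and a bond order of 0.13 for N4-C7. Inside partner A the chain carries a bond order of 1.54 for N8-N4 and a bond order of 1.97 for C3-N8, and the alkyne of partner B carries a bond order of 2.66 for C1-C7. C3-C1 stands at 17% of its change in bond order, and N4-C7 stands at 10% of its change in bond order. On average the two forming bonds stand at 14% of their change in bond order. The blind forecast that the transition state would be early holds: the transition state is early.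

What passes between the two molecules on the way there? Partner A has taken up 0.03 e of charge at the transition state, and partner B has given up 0.03 e of charge at the transition state. The frontier orbitals are the next item. The gap from the HOMO of partner B to the LUMO of partner A at B3LYP-D3(BJ)/def2-SVP, 6.0 eV, is smaller than the gap from the HOMO of partner A to the LUMO of partner B at B3LYP-D3(BJ)/def2-SVP, 7.6 eV.

That leaves the energies. Unless something else is named, an energy here is an electronic energy at ωB97M-V/def2-TZVP on geometries from B3LYP-D3(BJ)/def2-SVP in the gas phase and a barrier is counted from the separated molecules. The cost of deforming the two molecules comes in here. The 10.8 kcal/mol of electronic energy to distort partner A, the 3.5 kcal/mol of electronic energy to distort partner B and the electronic interaction energy of -11.8 kcal/mol between them add up to the barrier of 2.5 kcal/mol in electronic energy above the separated molecules at B3LYP-D3(BJ)/def2-SVP in the gas phase. The whole step comes with a reaction energy that comes to -115.7 kcal/mol in electronic energy between the separate, relaxed molecules of the two sides at ωB97M-V/def2-TZVP//B3LYP-D3(BJ)/def2-SVP in the gas phase.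

How high, then, is the barrier? Level after level on the same structures (the saddle point and the minima on both sides, from B3LYP-D3(BJ)/def2-SVP), the barrier in electronic energy above the separated molecules in the gas phase reads 2.5 kcal/mol at B3LYP-D3(BJ)/def2-SVP, 2.6 kcal/mol at PBE0-D3(BJ)/def2-SVP, 6.0 kcal/mol at ωB97X-D/def2-SVP and 8.0 kcal/mol at ωB97M-V/def2-TZVP. The blind forecast of 13.0 kcal/mol for the barrier in electronic energy above the separated molecules at ωB97M-V/def2-TZVP//B3LYP-D3(BJ)/def2-SVP in the gas phase turned out 5.0 kcal/mol too high.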